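The drawing comes first: `C[BH-:6](C)[N+:7](c1cccc(Cl)c1)=[CH2:3]>>C[B:6](C)[N:7](c1cccc(Cl)c1)[CH3:3]`. On the left, B6 carries two methyl groups and the hydrogen H6, and it bears the formal negative charge. Its neighbour N7 bears the formal positive charge. N7 carries a phenyl ring with a chlorine at the meta position, and it holds the methylene end C3 by a double bond. On the right, the former H6 stands on C3, which is now a methyl group on N7, and B6 keeps its two methyl groups and N7. So H6-C3 forms and B6-H6 breaks, while C3-N7 drops to a single bond.

The step drawn here, read from left to right, is a hydride shift from boron to carbon in the Lewis adduct of a borane and an imine. The step starts from the Lewis adduct of the borane and the imine, and the B-N bond stays; the saddle point and the path are computed here for that adduct alone, in the gas phase.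

The saddle point and the minima on both sides were optimised at B3LYP-D3(BJ)/def2-SVP. Every other level below is a single point on those geometries. Anyone planning around this step wants to know two things. How high is the barrier for taking H6 from B6 over to C3? And how much does that figure depend on the level of theory behind it?

What follows is electronic energy at B3LYP-D3(BJ)/def2-SVP in the gas phase, with each barrier counted from the reactant at its lowest located minimum, wherever nothing else is named.

Take the dependence on the level of theory to begin with, starting from a change of basis set alone. Set against B3LYP-D3(BJ)/def2-SVP, B3LYP-D3(BJ)/def2-TZVP//B3LYP-D3(BJ)/def2-SVP moves the barrier, counted from the reactant at its lowest located minimum, by 0.3 kcal/mol: the two values count as about the same; both barriers are in electronic energy in the gas phase. The next level changes both the functional and the basis set. Set against B3LYP-D3(BJ)/def2-SVP, M06-2X/def2-TZVP//B3LYP-D3(BJ)/def2-SVP moves the barrier, counted from the reactant at its lowest located minimum, by 0.7 kcal/mol: the two values count as about the same; both barriers are in electronic energy in the gas phase. One more level, again with its own functional and basis set, completes the set. Set against B3LYP-D3(BJ)/def2-SVP, ωB97X-D/6-311+G(d,p)//B3LYP-D3(BJ)/def2-SVP moves the barrier, counted from the reactant at its lowest located minimum, by 0.7 kcal/mol: the two values count as about the same; both barriers are in electronic energy in the gas phase.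

Now for the figures themselves, in the same order, beginning at the level that supplied the geometries. Taking H6 from B6 over to C3 costs a 24.6 kcal/mol barrier above the reactant at its lowest located minimum, in electronic energy at B3LYP-D3(BJ)/def2-SVP in the gas phase. With the basis set changed, the step carries a 24.9 kcal/mol barrier above the reactant at its lowest located minimum, in electronic energy at B3LYP-D3(BJ)/def2-TZVP//B3LYP-D3(BJ)/def2-SVP in the gas phase. Next comes a 25.3 kcal/mol barrier above the reactant at its lowest located minimum, in electronic energy at M06-2X/def2-TZVP//B3LYP-D3(BJ)/def2-SVP in the gas phase. The list of barriers closes with a 25.3 kcal/mol barrier above the reactant at its lowest located minimum, in electronic energy at ωB97X-D/6-311+G(d,p)//B3LYP-D3(BJ)/def2-SVP in the gas phase.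

That leaves the far end of the path, where the product `C[B:6](C)[N:7]([CH3:3])c1cccc(Cl)c1` has the former H6 on C3. How does it stand in energy against the reactant `C=[N+]([BH-](C)C)c1cccc(Cl)c1` at each of these levels? The step as a whole has a reaction energy that comes to -37.9 kcal/mol between the reactant and the product, each at its lowest located minimum, in electronic energy at B3LYP-D3(BJ)/def2-SVP in the gas phase. The change of basis set brings a reaction energy that comes to -36.8 kcal/mol between the reactant and the product, each at its lowest located minimum, in electronic energy at B3LYP-D3(BJ)/def2-TZVP//B3LYP-D3(BJ)/def2-SVP in the gas phase. Next in the list stands a reaction energy that comes to -38.5 kcal/mol between the reactant and the product, each at its lowest located minimum, in electronic energy at M06-2X/def2-TZVP//B3LYP-D3(BJ)/def2-SVP in the gas phase. The final entry is a reaction energy that comes to -40.0 kcal/mol between the reactant and the product, each at its lowest located minimum, in electronic energy at ωB97X-D/6-311+G(d,p)//B3LYP-D3(BJ)/def2-SVP in the gas phase.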